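In `O=[C:6]=[CH:8]Br.C1CO[CH:2]=[CH:1]C1>>O=[C:6]1[C@H:8](Br)[C@@H:2]2OCCC[C@H:1]12`, a bromine and a hydrogen sit on C8, the carbonyl oxygen sits on its neighbour C6, the ring oxygen sits on C2, and a ring methylene sits on C1.

As drawn, from left to right, this step is a [2+2] cycloaddition of a ketene with an alkene to a cyclobutanone.

What is each molecule? On the left, the ketene is a short chain of oxygen, C6 and C8, joined by two double bonds. Its partner, the alkene, is a six-membered ring holding one oxygen, with a double bond between C2 and C1 and one hydrogen on each of these carbons. On the right stands a single molecule, the cyclobutanone, whose four-membered ring runs through C6, C8, C2 and C1. This ring is fused to the six-membered ring, and the two rings share C1-C2.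

Which bonds are new? C8-C2 forms, joining the carbon that bears bromine to the carbon that bears the ring oxygen. C6-C1 forms, joining the carbonyl carbon to the carbon that bears the ring methylene.

Which bonds are gone? As drawn, none breaks outright. C8-C6 drops to a single bond, and C1-C2 drops to a single bond.

What does the drawing give the product at its new ring atoms? C8, C2 and C1 are each drawn as stereocentres, while C6 is the ketone carbon between C8 and C1.

Each reaction energy is taken between the separate, relaxed molecules of the two sides; the comparison is of electronic energies in the gas phase; both levels are run on one set of geometries, from B3LYP-D3(BJ)/def2-SVP.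

The reaction energy of this step is -27.0 kcal/mol at M06-2X/def2-TZVP, -29.7 kcal/mol at ωB97M-V/def2-TZVP; that is a shift of -2.7 kcal/mol.

Among the 85 steps counted for this class, the shift has a median of -2.9 kcal/mol, eight of ten from -3.6 kcal/mol to -2.5 kcal/mol; this step is among those counted and lies inside that span.

For a further step in this class, the class's rule gives its reaction energy at ωB97M-V/def2-TZVP as the one at M06-2X/def2-TZVP less 2.9 kcal/mol, allowing 0.7 kcal/mol (how far the span above reaches from its median); it is the shift's spread that the margin measures: how near either level comes to the true value is another matter.

Worked on this step, -27.0 kcal/mol less 2.9 kcal/mol makes -29.9 kcal/mol, against -29.7 kcal/mol at ωB97M-V/def2-TZVP, 0.2 kcal/mol away, inside the margin.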